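`CC(C)C1(C)CC[C:4](=[O+:6][O-:1])CC1`

Two ring methylene groups sit on C4 in `CC(C)C1(C)CC[C:4](=[O+:6][O-:1])CC1>>CC(C)C1(C)CC[C:4]2(CC1)[O:6][O:1]2`. As drawn, from left to right, this step is a closure of a carbonyl oxide to a dioxirane. C4 carries no hydrogen. Its third neighbour is O6, joined to it by a double bond and drawn with the positive charge. O6 in turn holds the terminal oxygen O1, which has no other neighbour and is drawn with the negative charge. The carbocycle is six-membered. Opposite C4 stands a quaternary ring carbon that bears a methyl group and an isopropyl group, and two methylene groups in a row link it to C4 along each side of the ring. In the step, O1 bonds to C4: C4-O1 forms and C4-O6 drops to a single bond. The product, `CC(C)C1(C)CC[C:4]2(CC1)[O:6][O:1]2`, has a new three-membered dioxirane ring, spiro-joined to the carbocycle. C4 now bears two oxygens and two methylene groups, and O1 and O6 are drawn without formal charges. Geometries from B3LYP-D3(BJ)/def2-SVP; on them electronic energies in the gas phase, barriers from the reactant at its lowest located minimum. This step's barrier reads 23.1 kcal/mol at M06-2X/def2-TZVP and 20.8 kcal/mol at ωB97M-V/def2-TZVP, a move by -2.3 kcal/mol. The class's own record, 32 steps computed alike: a median move of -2.5 kcal/mol, eight of ten from -2.8 kcal/mol to -2.3 kcal/mol: this step lies at the upper edge of that span. Take what M06-2X/def2-TZVP gives for the barrier of a next step computed alike, add the class's median, and the result estimates the ωB97M-V/def2-TZVP barrier within an allowance of 0.3 kcal/mol: among the steps counted the allowance covered eight of ten or more. If nothing is added, this step's barrier at M06-2X/def2-TZVP is 2.3 kcal/mol off the one at ωB97M-V/def2-TZVP; the sum with the median is 20.6 kcal/mol, 0.2 kcal/mol the distance left: within the allowance. This step does not belong to the 32 steps counted.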